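Question: for the rearrangement `COc1ccc([C@H:2]([CH:4]=[CH2:7])[O:3][C:9]#[N:8])cc1>>COc1ccc(/[CH:2]=[CH:4]/[CH2:7][N:8]=[C:9]=[O:3])cc1`, what did a forecast made from the structures alone say about the barrier, the two critical distances and the position of the transition state, and what does the calculation give for each?

The forecaster could see the two drawn structures, the list of bonds that change, and the method and medium to be used. It could see no energy, no distance and no bond order. The drawn structures say this much. In `COc1ccc([C@H:2]([CH:4]=[CH2:7])[O:3][C:9]#[N:8])cc1` the carbon C2 carries three groups: the ring with the methoxy group, the vinyl group made of C4 and C7, and the cyanate oxygen O3. In `COc1ccc(/[CH:2]=[CH:4]/[CH2:7][N:8]=[C:9]=[O:3])cc1` the nitrogen N8 sits on C7. N8-C7 forms and O3-C2 breaks. C2-C4 and C9-O3 rise to double bonds, C4-C7 drops to a single bond, and N8-C9 drops from a triple to a double bond. The atoms C2, C4, C7, N8, C9 and O3 close a ring of six at the transition state.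

The forecaster reasoned that the methoxy-bearing ring on C2 would support positive charge at that carbon while the bond to oxygen stretches. It reasoned that this should lengthen the breaking bond at the saddle point, and that the forming bond could stay long as well. The forecaster thought the cyanate nitrogen a soft and weakly basic end, so the new bond to carbon was expected to be made loosely. On the energy side, the forecaster judged the isocyanate to be the more stable arrangement. It also expected the new double bond next to the ring to help the product. From a strongly downhill step the forecaster inferred that the transition state should come early. The barrier was expected to lie below that of a plain allyl ether rearrangement.

Now the calculation, beginning with the geometry. The saddle point is characterised by a single imaginary frequency of 172i cm-1. The breaking bond starts as O3-C2 measuring 1.49 Å at the reactant end of the path. The optimised saddle point has O3-C2 measuring 2.00 Å at the transition state. For this distance, the forecast of 2.02 Å for O3-C2 is 0.02 Å longer than the calculated value and counts as a hit.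

The next distance to ask about is that between nitrogen and the terminal carbon. Here the optimised structure shows N8-C7 measuring 2.76 Å, and the bond ends as N8-C7 measuring 1.45 Å at the product end of the path. The blind forecast of 2.30 Å for N8-C7 at the transition state is 0.46 Å shorter than the calculated value.

How do the two bonds share the motion across the saddle point? In the vibration that carries the system over, O3-C2 makes up 53% of the stretching of the two forming and breaking bonds in the imaginary mode, and N8-C7 makes up 47% of the stretching of the two forming and breaking bonds in the imaginary mode.

How far has each bond come? A word on terms: by bond order is meant the Wiberg bond order in the IAO basis, by charge the IAO charge, at B3LYP-D3(BJ)/def2-SVP. The computed structure has O3-C2 with a bond order of 0.36 at the transition state and N8-C7 with a bond order of 0.09. Counted as progress, O3-C2 has made 57% of its change in bond order, while N8-C7 has made 9% of its change in bond order. The carbon chain and the cyanate unit have C2-C4 with a bond order of 1.23, C4-C7 with a bond order of 1.74 and C9-O3 with a bond order of 1.44. The oxygen carries a charge of -0.30 e on O3 at the reactant end of the path and a charge of -0.41 e on O3 at the transition state. Along the whole route the path has a single stage, and along the path O3-C2 changes before N8-C7. For the pair of bonds, on average the two forming and breaking bonds stand at 33% of their change in bond order at the transition state. On where the saddle point lies, the blind forecast that the transition state would be early holds: this is an early transition state.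

That leaves the energies. The convention is as follows: what follows is electronic energy at ωB97M-V/def2-TZVP on geometries from B3LYP-D3(BJ)/def2-SVP in the gas phase wherever nothing else is named, with each barrier counted from the minimum at the reactant end of the path. The two minima are linked by a -28.2 kcal/mol reaction energy in electronic energy between the minima at the two ends of the path at ωB97M-V/def2-TZVP//B3LYP-D3(BJ)/def2-SVP in the gas phase. The climb to the saddle point is a barrier in electronic energy above the minimum at the reactant end of the path at ωB97M-V/def2-TZVP//B3LYP-D3(BJ)/def2-SVP in the gas phase that comes to 13.4 kcal/mol. Against that number, the blind forecast of 17.0 kcal/mol for the barrier in electronic energy above the minimum at the reactant end of the path at ωB97M-V/def2-TZVP//B3LYP-D3(BJ)/def2-SVP in the gas phase lies 3.6 kcal/mol over the calculated value.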